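The question is this: through which changes of bonds does the reaction `[H]/N=[C:5](\[O:9]C)[CH2:1][CH:8]=C>>N=[C:5]=[CH2:1].C=[CH:8][O:9]C` run, and how high is its barrier?

At the reactant end of the path stands `[H]/N=[C:5](\[O:9]C)[CH2:1][CH:8]=C`. Its central carbon is C5, which carries three groups: a nitrogen with one hydrogen, joined by a double bond; the methoxy oxygen O9; and the methylene carbon C1. C1 is also bonded to C8, the inner carbon of a vinyl group at the end of the chain.

The two products are `N=[C:5]=[CH2:1]` and `C=[CH:8][O:9]C`. In the nitrogen-bearing product, C5 stands between the nitrogen and C1, with a double bond on each side. In the oxygen-bearing product, O9 stands on C8 and keeps its methyl group. The drawn structures fix the list of changes: C8-O9 forms, C1-C8 breaks and C5-O9 breaks, so one bond forms and two bonds break. C1-C5 rises to a double bond in the same step. The reacting atoms C1, C5, O9 and C8 form a ring of four atoms at the transition state. What the drawn structures leave open is the height of the barrier, the place of the transition state and the order of the bond changes.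

Two conventions apply from here on. What follows is electronic energy at B3LYP-D3(BJ)/def2-SVP in the gas phase wherever nothing else is named, with each barrier counted from the minimum at the reactant end of the path. For the bonds, the charges are IAO charges and the bond orders are of Wiberg's kind, in the IAO basis. The path has a single stage.

Where does the transition state lie on that path? The transition state comes at 52% of the stretch of the path in which the bonds change. How far have the three forming and breaking bonds come there on average? The three forming and breaking bonds have made 52% of their change in bond order at the transition state, on average: by that measure (under 40% early, over 60% late) it is central; where it lies on the way, in per cent of the stretch, is another measure.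

The bonds to look at now are C8-O9, C1-C8 and C5-O9. 51% into the stretch of the path in which the bonds change, the electronic energy at B3LYP-D3(BJ)/def2-SVP in the gas phase stands at 94.3 kcal/mol above the minimum at the reactant end of the path; C8-O9 is 1.62 Å long (bond order 0.62), C1-C8 is 1.63 Å long (0.81), C5-O9 is 2.07 Å long (0.28).

How high is the barrier? The calculation gives a barrier in electronic energy above the minimum at the reactant end of the path at B3LYP-D3(BJ)/def2-SVP in the gas phase that comes to 94.4 kcal/mol. On the same geometry, the step has a barrier in electronic energy above the minimum at the reactant end of the path at ωB97M-V/def2-TZVP//B3LYP-D3(BJ)/def2-SVP in the gas phase that comes to 99.9 kcal/mol.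

Which bonds have moved furthest at the transition state? C8-O9 is further along than C1-C8 at the transition state, and C5-O9 is further along than C1-C8 at the transition state.

Do the bonds change together or one after the other? Along the path C8-O9 changes before C1-C8, and along the path C1-C8 lags behind C5-O9. At what point of the stretch does each bond reach the middle of its change? C8-O9 reaches half of its change at 46% of the stretch of the path in which the bonds change, C1-C8 reaches half of its change at 71% of that stretch, and C5-O9 reaches half of its change at 33% of that stretch.

Then C8-O9, C1-C8 and C5-O9 come up once more, at the close of the stretch. 100% into the stretch of the path in which the bonds change, the electronic energy at B3LYP-D3(BJ)/def2-SVP in the gas phase stands at 58.1 kcal/mol above the minimum at the reactant end of the path; C8-O9 is 1.38 Å long (bond order 0.98), C1-C8 is 2.34 Å long (0.09), C5-O9 is 2.49 Å long (0.02).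

The point at 100% of that stretch is not the path's end: its energy stands 24.6 kcal/mol above the minimum at the product end of the path. The computed step has a reaction energy of 33.5 kcal/mol in electronic energy between the minima at the two ends of the path at B3LYP-D3(BJ)/def2-SVP in the gas phase.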